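The methyl member: `C[C:7]1=[N+:4]([O-:6])CCC1.C/[CH:3]=[CH:8]/C>>C[C@:7]12CCC[N:4]1[O:6][C@H:8](C)[C@H:3]2C`

The methoxy member: `C[C:7]1=[N+:4]([O-:6])CCC1.CO/[CH:8]=[CH:3]/C>>CO[C@H:8]1[O:6][N:4]2CCC[C@:7]2(C)[C@@H:3]1C`

The two reactions drawn here belong to one class: read from left to right, each is a 1,3-dipolar cycloaddition of a nitrone to an alkene.

The single change between the two structures sits on C8 of the alkene, an atom that gains a bond in the reaction: the methyl member carries a methyl group there, the methoxy member a methoxy group, attached through its oxygen. Everything else in the two drawings is the same. The nitrone is cyclic: a five-membered ring of C7, N4 and three methylene carbons, with a methyl group on C7 and a double bond between C7 and N4. N4 has a positive formal charge, and O6, attached to N4, has a negative one. The alkene has a trans double bond between C3 and C8, and C3 carries a methyl group in both members. Two bonds form in each reaction: C7-C3 forms and O6-C8 forms. C7-N4 drops to a single bond, and C3-C8 drops to a single bond. Each product is neutral, with two fused five-membered rings: O6, N4, C7, C3 and C8 make the new ring, which shares the bond between C7 and N4 with the original ring. In the methoxy member's product, C8 bears both O6 and the methoxy oxygen.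

Two barriers that lie 1.0 kcal/mol or less apart count as too close to call; for either member a barrier is the height above the separated molecules; all barriers here are electronic energies in the gas phase; no structure is optimised anew for either level: the geometries are those of B3LYP-D3(BJ)/def2-SVP.

At B3LYP/def2-SVP the calculation gives 23.0 kcal/mol for the methyl member and 20.2 kcal/mol for the methoxy member, a gap of 2.8 kcal/mol with the methoxy member as the lower.

The barriers at B3LYP-D3(BJ)/def2-SVP are 12.1 kcal/mol for the methyl member and 9.9 kcal/mol for the methoxy member; the gap is 2.2 kcal/mol, and the lower barrier is the methoxy member's.

Between B3LYP/def2-SVP and B3LYP-D3(BJ)/def2-SVP the two barriers move by -10.9 kcal/mol (the methyl member) and -10.3 kcal/mol (the methoxy member); the methoxy member's barrier less the methyl member's makes a gap of -2.8 kcal/mol before the change and of -2.2 kcal/mol after, a move of 0.6 kcal/mol.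

For the 436 pairs counted in this class, which 554 reactions make up, the sizes of the moves have these medians: 8.7 kcal/mol for a barrier, 0.5 kcal/mol for a gap; for eight of ten gaps the move is 1.0 kcal/mol or less; of the 314 pairs whose gap is called at B3LYP/def2-SVP, the order at B3LYP-D3(BJ)/def2-SVP is the same in 289, the reverse in none and too close to call in 25; this pair is one of those counted.

With a further pair of the class in view, the estimate of the gap at B3LYP-D3(BJ)/def2-SVP is the gap at B3LYP/def2-SVP, to within 1.0 kcal/mol in eight cases of ten; against a gap's 0.5 kcal/mol, a barrier's own median move is 8.7 kcal/mol: twice as much or more; none of these numbers says how accurate either level is.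

For this pair the gap's move is 0.6 kcal/mol: within the 1.0 kcal/mol that covers eight cases of ten; the order of the two holds, with the methoxy member the lower at B3LYP/def2-SVP as at B3LYP-D3(BJ)/def2-SVP.

How often such an estimate holds was counted on some computed cases of the class; for further cases it may hold less often.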